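The groups at the reacting atoms can be read straight from the drawing: `CC(=O)/[CH:2]=[N+:9](/C)[O-:8].COC[C:7]#[CH:4]>>COC[C:7]1=[CH:4][O:8][N:9](C)[C@H:2]1C(C)=O`. The step drawn here, read from left to right, is a 1,3-dipolar cycloaddition of a nitrone to an alkyne.

The nitrone carries an acetyl group directly on C2, the carbon of its C2-N9 double bond, and one hydrogen is the other substituent on that carbon. The ketone carbon of the acetyl group is therefore bonded right to a reacting atom, though the group itself carries no label. N9 bears a methyl group as well as O8, and it has the formal positive charge. O8 has the formal negative charge and is bonded to N9 alone.

The alkyne is a terminal one. C4 bears a single hydrogen, and C7 bears a methoxymethyl group, a methylene joined to an ether oxygen that ends in a methyl group. The ether oxygen is thus one atom removed from C7.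

Two bonds form, and each joins one molecule to the other. C2-C7 links the carbon with the acetyl group to the alkyne carbon with the methoxymethyl group. O8-C4 links the nitrone oxygen to the terminal alkyne carbon. C2-N9 drops to a single bond. C7-C4 is a triple bond on the left of the drawing and a double bond on the right. At the saddle point, C2, C7, C4, O8 and N9 form a ring of five atoms.

The product has a new five-membered ring with oxygen and nitrogen as neighbours, and it has no formal charges. C2 is now a stereocentre, drawn as one configuration, with the acetyl group and its hydrogen on it.

Counted from the separated molecules; in this class two molecules meet at the saddle point; all at B3LYP-D3(BJ)/def2-SVP in the gas phase, the geometries and harmonic frequencies too. Zero-point energy is what a molecule's vibrations keep at absolute zero; a barrier takes in its change from starting point to saddle point. A correction of +1.0 kcal/mol leads from 6.6 kcal/mol in electronic energy to 7.6 kcal/mol with zero-point energy. Over 203 counted reactions of the class: a median of +1.1 kcal/mol, +0.8 kcal/mol to +1.4 kcal/mol for four in five. For a further reaction of the class: its electronic barrier plus 1.1 kcal/mol, margin 0.3 kcal/mol: enough in at least four of five counted reactions. Here: 6.6 kcal/mol plus 1.1 kcal/mol makes 7.7 kcal/mol, against 7.6 kcal/mol computed: 0.1 kcal/mol apart, inside the margin.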